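In `O=[N+]([O-])c1cccc([C:4]#[CH:6])c1.C1CO[BH:2]O1>>O=[N+]([O-])c1cccc([C:4](=[CH2:6])[B:2]2OCCO2)c1` two bonds have to be made and one broken: C4-B2 forms, C6-H2 forms, and B2-H2 breaks. As drawn, from left to right, this step is a hydroboration of an alkyne by a free monomeric borane, boron and hydrogen adding to one side over four centres.

On the left, B2 stands in a five-membered ring between two oxygen atoms and also carries H2. C4 and C6 are the two ends of the triple bond. C4 is joined to a benzene ring that bears a nitro group, and C6 is the terminal carbon with its one hydrogen. On the right, B2 is bonded to C4, the carbon that holds the benzene ring, and the former H2 is bonded to C6, which now carries two hydrogens as a methylene end. C4-C6 is drawn triple on the left and double on the right. The five-membered ring and the nitro group are drawn alike on both sides, and the reacting atoms are C4, C6, B2 and H2.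

The saddle point of this step and the minima on both sides were optimised at B3LYP-D3(BJ)/def2-SVP, and each other level named below is a single point on those geometries. How high does the barrier come out at the level of the geometry? What do the other levels give for this one saddle point, and how far from the first number does each of them stand? And what energy separates the two sides of the reaction?

Here the level is B3LYP-D3(BJ)/def2-SVP in the gas phase, energies are told in electronic energy and a barrier is measured from the separated molecules, save where something else is named. The passage from the two structures on the left to the product faces a 30.4 kcal/mol barrier above the separated molecules, in electronic energy at B3LYP-D3(BJ)/def2-SVP in the gas phase. The other levels can be taken by name, one functional after another and, within each, one basis set after another. The opening single point returns a 40.3 kcal/mol barrier above the separated molecules, in electronic energy at B3LYP/6-31G(d)//B3LYP-D3(BJ)/def2-SVP in the gas phase. Next stands a 37.7 kcal/mol barrier above the separated molecules, in electronic energy at B3LYP/def2-SVP//B3LYP-D3(BJ)/def2-SVP in the gas phase. The following name in the series brings a 23.8 kcal/mol barrier above the separated molecules, in electronic energy at PBE0-D3(BJ)/def2-SVP//B3LYP-D3(BJ)/def2-SVP in the gas phase. Its companion entry is a 29.3 kcal/mol barrier above the separated molecules, in electronic energy at PBE0-D3(BJ)/def2-TZVP//B3LYP-D3(BJ)/def2-SVP in the gas phase. The series closes with a 34.2 kcal/mol barrier above the separated molecules, in electronic energy at ωB97M-V/def2-TZVP//B3LYP-D3(BJ)/def2-SVP in the gas phase.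

Now the two sides of the reaction, taken in the same order. The drawn reaction carries a reaction energy of -52.7 kcal/mol between the separate, relaxed molecules of the two sides, in electronic energy at B3LYP-D3(BJ)/def2-SVP in the gas phase. The opening single point assigns a reaction energy of -46.9 kcal/mol between the separate, relaxed molecules of the two sides, in electronic energy at B3LYP/6-31G(d)//B3LYP-D3(BJ)/def2-SVP in the gas phase. Next stands a reaction energy of -47.0 kcal/mol between the separate, relaxed molecules of the two sides, in electronic energy at B3LYP/def2-SVP//B3LYP-D3(BJ)/def2-SVP in the gas phase. The following entry is a reaction energy of -57.3 kcal/mol between the separate, relaxed molecules of the two sides, in electronic energy at PBE0-D3(BJ)/def2-SVP//B3LYP-D3(BJ)/def2-SVP in the gas phase. Its companion entry is a reaction energy of -52.6 kcal/mol between the separate, relaxed molecules of the two sides, in electronic energy at PBE0-D3(BJ)/def2-TZVP//B3LYP-D3(BJ)/def2-SVP in the gas phase. The series closes with a reaction energy of -49.4 kcal/mol between the separate, relaxed molecules of the two sides, in electronic energy at ωB97M-V/def2-TZVP//B3LYP-D3(BJ)/def2-SVP in the gas phase.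

What, then, separates each barrier from the one found at the level of the geometry? With B3LYP-D3(BJ)/def2-SVP as the reference, B3LYP/6-31G(d)//B3LYP-D3(BJ)/def2-SVP gives a barrier, counted from the separated molecules, that is 9.9 kcal/mol higher, in electronic energy in the gas phase. In the same way, with B3LYP-D3(BJ)/def2-SVP as the reference, B3LYP/def2-SVP//B3LYP-D3(BJ)/def2-SVP gives a barrier, counted from the separated molecules, that is 7.3 kcal/mol higher, in electronic energy in the gas phase. Turning to the next name, with B3LYP-D3(BJ)/def2-SVP as the reference, PBE0-D3(BJ)/def2-SVP//B3LYP-D3(BJ)/def2-SVP gives a barrier, counted from the separated molecules, that is 6.6 kcal/mol lower, in electronic energy in the gas phase. Its companion entry reads differently: with B3LYP-D3(BJ)/def2-SVP as the reference, PBE0-D3(BJ)/def2-TZVP//B3LYP-D3(BJ)/def2-SVP gives a barrier, counted from the separated molecules, that is 1.1 kcal/mol lower, in electronic energy in the gas phase. Finally, with B3LYP-D3(BJ)/def2-SVP as the reference, ωB97M-V/def2-TZVP//B3LYP-D3(BJ)/def2-SVP gives a barrier, counted from the separated molecules, that is 3.8 kcal/mol higher, in electronic energy in the gas phase.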